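Here is the compound, as drawn: `c1cc(ccc1NC([C@@H]1CC(=C)[CH2:2][N:7]([C:1](=[O:6])[c:3]2cc(cc[cH:5]2)-c2occc2)[CH2:4]1)=O)Cl`. Both energies and geometries rest on the neural network potential OrbMol v2.

Start at the chlorine, on the far benzene ring, and cross that ring to the carbon on the opposite side, which holds an amide nitrogen with its hydrogen. That nitrogen leads to a carbonyl, and the carbonyl hangs on a carbon of a piperidine ring. Going one way round the ring from there, C4 brings us straight to the ring nitrogen, N7. Going the other way, we pass a methylene, then the ring carbon that carries the exocyclic methylene, then C2, and arrive at N7 again. Both ring carbons on N7 are therefore plain methylenes, but their neighbours differ: C4 leads to the carbon with the anilide, and C2 to the carbon with the exocyclic methylene. The third bond from N7 goes to C1, the carbonyl carbon, which holds O6 and also C3 of a second benzene ring. That ring has C5 on one flank and, one position further round on the other flank, a furan ring joined through the carbon beside its oxygen.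

No bond forms or breaks: this is a rotation around the carbon-nitrogen bond in a tertiary amide. The moving part is C1-N7, with C2 and C4 on one end and O6 and C3 on the other.

The drawing leaves several questions open. Which ring carbon lies beside O6 at each end of the turn? Where do C2 and C4 sit midway? Does the bond stretch, and does N7 keep its shape? Does the aryl ring on C1 stay still? What does the turn cost?

The side of O6 is held by C2 at the outset and by C4 at the finish. The torsion angle O6-C1-N7-C4 is about 170° at the outset, 61° at the top and about 10° at the finish. The torsion angle O6-C1-N7-C2 reads -62° at the top, against about -10° at the outset and about -175° at the finish. At the top C2 and C4 straddle the carbonyl plane and lean toward O6.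

At the outset C1-N7 is 1.36 Å, at the top 1.44 Å, at the finish 1.36 Å. At the top C1-O6 stands at 1.21 Å; it is 1.22 Å at the outset and 1.22 Å at the finish. The total of the bond angles around N7 goes from 360° at the outset to about 330° at the top and to 360° at the finish. Just one of the two paths over the top was computed.

On the aryl side, a turn about C1-C3 comes with the motion. The twist about C1-C3 (zero when flat) goes from about 60° at the outset to about 5° at the top and to about 55° at the finish. C1-C3 passes from 1.50 Å at the outset to 1.49 Å at the top and to 1.50 Å at the finish.

Values are gas-phase electronic energy, counted from the starting form. The path crosses a saddle point 14.6 kcal/mol above the start. The path began from one starting conformer. Counted from the start, the final form is 2.1 kcal/mol higher. That leaves 12.5 kcal/mol for the reverse step. The potential imitates ωB97M-V with def2-TZVPD.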